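`N=[C:4]=[C:1](N)/[CH:5]=[CH:7]/N`

An amino group sits on C1, a second amino group sits on C7, and a nitrogen bearing one hydrogen is doubly bonded to C4 in the reaction `N=[C:4]=[C:1](N)/[CH:5]=[CH:7]/N>>[H]/N=[C:4]1\[C:1](N)=[CH:5][CH:7]1N`. A class here gathers steps in which the same bonds change; in this step a carbon-carbon bond forms, a carbon-carbon single bond becomes a double bond and two carbon-carbon double bonds become single bonds; its fellow members are steps that start from one molecule, from a public data set, recomputed here. The sorting looks at the changing bonds and at which of them share an atom, at nothing beyond in the molecule; the members hold up to 10 non-hydrogen atoms. The reactant is an open chain of four carbon atoms in the sequence C4, C1, C5, C7. C4 is the central atom of a cumulated unit: it has double bonds to its nitrogen and to C1, and it bears no hydrogen. C1 has C5 as its third neighbour and also bears no hydrogen. C5 and C7 are linked by a double bond and bear one hydrogen each. The two ends of the carbon chain are C4 and C7, and C7-C4 forms between them. C1-C4 drops to a single bond, C1-C5 rises to a double bond, and C5-C7 drops to a single bond. At the saddle point the reacting atoms form a ring of four atoms. The product contains a four-membered carbon ring, in which C4 is doubly bonded to nitrogen alone and C7 is a saturated carbon carrying a hydrogen and its amino group. The geometries come from B3LYP-D3(BJ)/def2-SVP; the barriers, electronic energies in the gas phase, count from the minimum at the reactant end of the path. The barrier of this step: 21.3 kcal/mol at B3LYP-D3(BJ)/def2-SVP; 23.4 kcal/mol at ωB97M-V/def2-TZVP; the move, +2.1 kcal/mol. That move has a median of +1.2 kcal/mol in its class (388 steps computed alike) and runs from -0.1 kcal/mol to +2.5 kcal/mol in eight of ten: this step lies inside that span. The class's median move, +1.2 kcal/mol, is smaller than the allowance: on a next step of this class computed alike it is the allowance that counts: 1.3 kcal/mol around the barrier at B3LYP-D3(BJ)/def2-SVP with the median added, as in eight of ten or more of these steps. If nothing is added, this step's barrier at B3LYP-D3(BJ)/def2-SVP is 2.1 kcal/mol off the one at ωB97M-V/def2-TZVP; with the median added the sum reads 22.5 kcal/mol and misses by 0.9 kcal/mol: within the allowance. This step is one of the 388 steps counted.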